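`CC(C)(C)[C:9](C(=[OH+])[C:8](C)=[CH2:5])=[CH2:3]`

Bonds to make and break in this step, by label: C5-C3, C5-C8 and C9-C3, all in `CC(C)(C)[C:9](C(=[OH+])[C:8](C)=[CH2:5])=[CH2:3]>>CC(C)(C)[C:9]1=C(O)[C+:8](C)[CH2:5][CH2:3]1`. The step drawn here, read from left to right, is a Nazarov cyclisation.

Reading the left side: the reactant is a cation built on one unlabelled central carbon. That carbon has a double bond to oxygen, and the oxygen carries a hydrogen and the formal positive charge. The central carbon has an alkene carbon on each side, C8 on one and C9 on the other. C8 bears a methyl group and is double-bonded to the methylene end C5. C9 bears a tert-butyl group and is double-bonded to the methylene end C3. The carbon skeleton to keep in mind is an open chain of five atoms: C5, C8, the central carbon, C9, C3. C5 and C3 stand at its two ends, and the reactant has no bond between them and no ring anywhere.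

Now the changes, as drawn. C5-C3 forms, joining the two ends of that chain. C5-C8 drops to a single bond. C9-C3 drops to a single bond. No bond is marked as breaking outright, and the methyl and tert-butyl groups stay on their carbons.

The product is a cation with a new five-membered ring, made of C3, C5, C8, the central carbon and C9. C3 and C5 are ring methylene groups. The central carbon now bears a hydroxyl group and has a double bond to C9, and C8 bears the formal positive charge beside its methyl group.

Counted from the reactant at its lowest located minimum; in this class one molecule passes through the saddle point; all at B3LYP-D3(BJ)/def2-SVP in the gas phase, the geometries and harmonic frequencies too. Vibrations keep half a quantum each even at absolute zero: the zero-point energy; its change on the way to the saddle point goes into the barrier. A correction of -0.9 kcal/mol leads from 12.5 kcal/mol in electronic energy to 11.6 kcal/mol with zero-point energy. 133 reactions of the class are counted: their median correction is -0.8 kcal/mol, and four of five run from -1.0 kcal/mol to -0.5 kcal/mol. For a further reaction of the class: its electronic barrier less 0.8 kcal/mol, margin 0.3 kcal/mol: enough in at least four of five counted reactions. What the median correction gives here, 11.7 kcal/mol, misses the computed 11.6 kcal/mol by 0.1 kcal/mol: inside the margin.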